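`c1ccc([C:5]#[N+:8][S-:3])cc1.FC(F)(F)C[C:1]#[CH:7]>>FC(F)(F)C[c:1]1[c:5](-c2ccccc2)[n:8][s:3][cH:7]1`

`c1ccc([C:5]#[N+:8][S-:3])cc1.FC(F)(F)OC[C:1]#[CH:7]>>FC(F)(F)OC[c:1]1[c:5](-c2ccccc2)[n:8][s:3][cH:7]1`

The two reactions drawn here belong to one class: read from left to right, each is a 1,3-dipolar cycloaddition of a nitrile sulfide to an alkyne.

The single change between the two structures is one oxygen atom in the alkyne. The trifluoromethyl member has a trifluoromethyl group on the methylene carbon next to the triple bond. The trifluoromethoxy member has a trifluoromethoxy group on that same methylene carbon, with the oxygen between the methylene and the carbon that bears the fluorines. This methylene carbon is bonded to C1. The changed group hangs on the methylene, with the methylene between the group and C1, and no new bond forms at the methylene.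

The other partner is the same in both reactions: a nitrile sulfide with a phenyl ring on C5. Its reacting chain runs C5, N8, S3, drawn with a triple bond between C5 and N8, a positive charge on N8 and a negative charge on S3. The alkyne is terminal: C7 carries a hydrogen and C1 carries the methylene.

In both members two bonds form, C5-C1 and S3-C7, and no bond breaks. C5-N8 and C1-C7, each triple as drawn, become bonds of the new ring, and the nitrogen-sulfur bond stays in place.

Each product is an isothiazole, a five-membered ring with sulfur and nitrogen as neighbours. On that ring C5 carries the phenyl group, C1 carries the methylene with its fluorinated group, and C7 keeps its hydrogen.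

For either member a barrier is the height above the separated molecules; which barrier is the lower is said only for gaps over 1.0 kcal/mol; the kind of energy and the medium stay the same throughout: electronic energy, in the gas phase; each structure is the one optimised at B3LYP-D3(BJ)/def2-SVP, whatever the level of its energy.

At B3LYP-D3(BJ)/def2-SVP one finds a barrier of 7.5 kcal/mol for the trifluoromethyl member and of 6.1 kcal/mol for the trifluoromethoxy member: the two lie 1.4 kcal/mol apart, and the trifluoromethoxy member has the lower barrier.

For the trifluoromethyl member the barrier at ωB97M-V/def2-TZVP is 11.0 kcal/mol, for the trifluoromethoxy member it is 9.7 kcal/mol: the trifluoromethoxy member has the lower barrier, by 1.3 kcal/mol.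

The trifluoromethyl member's barrier moves by +3.5 kcal/mol from B3LYP-D3(BJ)/def2-SVP to ωB97M-V/def2-TZVP, the trifluoromethoxy member's by +3.6 kcal/mol; taken as the trifluoromethoxy member's barrier less the trifluoromethyl member's, the gap is -1.4 kcal/mol at B3LYP-D3(BJ)/def2-SVP and -1.3 kcal/mol at ωB97M-V/def2-TZVP, a move of 0.1 kcal/mol.

Taking the counted pairs of the class together, 383 pairs of 291 reactions, a single barrier moves by a median of 3.8 kcal/mol, the gap of a pair by a median of 0.3 kcal/mol, signs left aside; eight of ten gaps stay within 0.7 kcal/mol; taken over the 134 pairs whose gap is called at B3LYP-D3(BJ)/def2-SVP: the same order at ωB97M-V/def2-TZVP in 111, the other order in none, too close to call in 23; this pair is one of those counted.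

If a further pair of this class is in question, the gap at B3LYP-D3(BJ)/def2-SVP carries over to ωB97M-V/def2-TZVP as it is, within 0.7 kcal/mol in eight cases of ten; against a gap's 0.3 kcal/mol, a barrier's own median move is 3.8 kcal/mol: twice as much or more; how true either level is lies outside these numbers.

The gap of this pair moves by 0.1 kcal/mol, which lies within the 0.7 kcal/mol that covers eight cases of ten; the pair's order holds: the trifluoromethoxy member has the lower barrier at B3LYP-D3(BJ)/def2-SVP and at ωB97M-V/def2-TZVP.

How often such an estimate holds was counted on some computed cases of the class; for further cases it may hold less often.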